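Own notes on this step. As drawn: `C[C:7](=[NH:5])[O:9][CH2:1]/[CH:2]=[CH:8]/c1cc(F)cc(F)c1>>C[C:7]([NH:5][C@@H:8](c1cc(F)cc(F)c1)[CH:2]=[CH2:1])=[O:9]`. C7 carries a methyl group, is double-bonded to N5, which bears one hydrogen, and is single-bonded to O9. O9 sits on the methylene carbon C1, and C1 is joined to C2. C2-C8 is the alkene, and C8 carries a phenyl ring with two fluorine atoms. Across the arrow, N5-C8 forms and O9-C1 breaks. C7-O9 rises to a double bond and C1-C2 rises to a double bond, while N5-C7 drops to a single bond and C2-C8 drops to a single bond.

The step drawn here, read from left to right, is a [3,3]-sigmatropic rearrangement of an allylic imidate to an amide (the Overman type).

From the structures one would expect a single stage, with one transition state joining the two ends and no hidden intermediate. The forecaster reasoned that the driving force would be large, with a carbonyl and an amide nitrogen replacing an imine and an ester-type oxygen; it concluded that the transition state should sit close to the middle. The forecaster thought the aryl ring on C8 would delocalize charge as the oxygen left, so O9-C1 should break ahead of N5-C8 forming. It expected a thermally demanding step, and it thought the aryl group at C8 would lower the barrier somewhat.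

Time to walk the path. What follows is electronic energy at B3LYP-D3(BJ)/def2-SVP in the gas phase, with each barrier counted from the minimum at the reactant end of the path, wherever nothing else is named. Bond orders are Wiberg bond orders in the IAO basis. Looking at N5-C8 and O9-C1 on the climb, 23% into the stretch of the path in which the bonds change, the electronic energy at B3LYP-D3(BJ)/def2-SVP in the gas phase stands at 32.8 kcal/mol above the minimum at the reactant end of the path; N5-C8 is 2.32 Å long (bond order 0.13), O9-C1 is 1.75 Å long (0.65).

In the calculation the reacting atoms form a ring of six atoms at the transition state, in a chair. Where does the transition state lie? The transition state comes at 44% of the stretch of the path in which the bonds change. And what do N5-C8 and O9-C1 look like there? 44% into the stretch of the path in which the bonds change, the electronic energy at B3LYP-D3(BJ)/def2-SVP in the gas phase stands at 37.7 kcal/mol above the minimum at the reactant end of the path; N5-C8 is 2.15 Å long (bond order 0.33), O9-C1 is 1.98 Å long (0.37). O9-C1 is further along than N5-C8 at the transition state. The blind forecast that the transition state would be central holds: the two forming and breaking bonds have made 47% of their change in bond order at the transition state, on average: by that measure (under 40% early, over 60% late) it is central; where it lies on the way, in per cent of the stretch, is another measure.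

Now the height of the climb. The calculation gives a barrier that comes to 42.0 kcal/mol above the minimum at the reactant end of the path, in electronic energy at ωB97M-V/def2-TZVP//B3LYP-D3(BJ)/def2-SVP in the gas phase. Beside it stands a barrier that comes to 37.7 kcal/mol above the minimum at the reactant end of the path, in electronic energy at B3LYP-D3(BJ)/def2-SVP in the gas phase. The blind forecast of 28.0 kcal/mol for the barrier in electronic energy above the minimum at the reactant end of the path at B3LYP-D3(BJ)/def2-SVP in the gas phase came out 9.7 kcal/mol too low.

Do the two bonds change together or one after the other? O9-C1 is half changed at 38% of the stretch of the path in which the bonds change, and N5-C8 is half changed at 56% of that stretch. The blind forecast that O9-C1 would change before N5-C8 along the path has the numbers leaning in its favour: they put O9-C1 ahead, though not by enough on every measure for a firm call. The forecast that the path would run in one stage holds: the path runs in one stage.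

Turning to N5-C8 and O9-C1 on the descent, 75% into the stretch of the path in which the bonds change, the electronic energy at B3LYP-D3(BJ)/def2-SVP in the gas phase stands at 27.8 kcal/mol above the minimum at the reactant end of the path; N5-C8 is 1.84 Å long (bond order 0.71), O9-C1 is 2.25 Å long (0.10).

From the point at 75% of that stretch the energy has 39.1 kcal/mol yet to fall to the minimum at the product end of the path. The step has a -11.3 kcal/mol reaction energy between the minima at the two ends of the path, in electronic energy at B3LYP-D3(BJ)/def2-SVP in the gas phase.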